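What has to be known first? The drawing settles the groups on the reacting atoms: `COc1ccc(NC(=O)c2csc([C:8]#[CH:6])n2)cc1.COc1ccc([N:1]=[N+:3]=[N-:9])cc1>>COc1ccc(NC(=O)c2csc(-[c:8]3[cH:6][n:9][n:3][n:1]3-c3ccc(OC)cc3)n2)cc1`. C8 bears the thiazole ring and C6 bears one hydrogen. N1 bears the anisyl ring, N3 stands next to it, and N9 is the terminal nitrogen. The thiazole also bears the amide group.

The drawing shows a cycloaddition of an azide to a terminal alkyne that gives the 1,5-triazole.

Which bonds are new? In the product, C6-N9 and C8-N1 are the new bonds, and they close the triazole ring.

What could one say from the structures? The forecaster had the drawings, the changing bonds, the method and what was asked, but no number. The forecaster reasoned that the thiazole and its amide group would make the alkyne somewhat electron-poor. It reasoned that the methoxy group would make the azide somewhat electron-rich. This match should lower the barrier slightly. The forecaster judged that bending both partners would remain the main cost. It argued that attraction between the partners in the gas phase would be partly lost at the compact transition state. The anisyl ring and the thiazole should raise the energy a little at C8-N1.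

The forecaster expected C6-N9 to be the shorter forming bond. It judged the terminal N9 unhindered and the substituted N1 a poorer partner. It also thought C6 unhindered and activated by conjugation with the thiazole. The hindered C8-N1 should be the longer bond. The origin of both geometries and energies is a neural network potential, OrbMol v2. The potential imitates ωB97M-V/def2-TZVPD. A small network trained on like steps at the potential's target DFT level corrected geometries and energies alike.

What does the transition state look like? In the calculation, C6-N9 at the saddle, 2.07 Å, is shorter than C8-N1, 2.17 Å. The blind guess of 2.00 Å for C6-N9 in the transition state lay 0.07 Å too short. The forecast of 2.30 Å for C8-N1 came out 0.13 Å too long.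

And once the ring is closed? The computed structure has C6-N9 of length 1.35 Å at the product end and C8-N1 measuring 1.36 Å at the end of the path.

A length leaves one question open: how much bonding does each distance carry? Wiberg bond orders and charges are those of GFN2-xTB. The computed structure has C6-N9 with a bond order of 0.32 at the saddle and C8-N1 with a bond order of 0.22. For the bonds within the partners, the same structure has C6-C8 with a bond order of 2.50 and N3-N9 with a bond order of 2.05.

What is the barrier? Counting starts at the complex of the two partners, in gas-phase electronic energy. The calculation yields a 24.3 kcal/mol barrier. The blind guess of 23.0 kcal/mol for the barrier was 1.3 kcal/mol too low. The start is one located arrangement of the partners, in one conformer, which need not be the lowest.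

And the energy of the product? The step closes with a -63.9 kcal/mol reaction energy, between the minima at either end.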